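Which bonds have to be made and which broken in `[NH:6]=[NH+:5][NH-:8].CO[CH:7]=[CH2:4]>>CO[C@H:7]1[NH:8][NH:5][NH:6][CH2:4]1`?

As drawn, from left to right, this step is a 1,3-dipolar cycloaddition of an azimine to an alkene.

N6-C4 and N8-C7 are the two new bonds, each joining an end of the azimine to a carbon of the alkene. No pair of bonded atoms parts company. N6-N5 drops to a single bond, and C4-C7 drops to a single bond.

What are the two molecules on the left? The azimine is an open chain of three nitrogens, N6, N5 and N8, each bearing one hydrogen. N5 carries a positive formal charge and N8 a negative one. The alkene has a methylene end at C4, and C7 bears one hydrogen and a methoxy group.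

What stands on the right? One molecule with no formal charges: a saturated five-membered ring of C7, N8, N5, N6 and C4. The methoxy group stays on C7, drawn as a stereocentre of one configuration.

One set of geometries, optimised at B3LYP-D3(BJ)/def2-SVP, serves both levels; a reaction energy is the difference between the separate, relaxed molecules of the two sides; the comparison is of electronic energies in the gas phase.

This step's reaction energy reads -33.3 kcal/mol at B3LYP-D3(BJ)/def2-SVP and -27.3 kcal/mol at B3LYP-D3(BJ)/def2-TZVP: the reaction energy shifts by +6.0 kcal/mol.

Over 232 counted steps of this class, the median shift is +10.0 kcal/mol, with eight of ten between +8.5 kcal/mol and +11.5 kcal/mol; this step is among those counted and lies under that span.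

For a further step in this class, its reaction energy at B3LYP-D3(BJ)/def2-SVP plus 10.0 kcal/mol stands for the one at B3LYP-D3(BJ)/def2-TZVP, usually to within 1.5 kcal/mol, that span's farthest reach from its median; what the margin covers is the shift's spread among the counted steps, not the error of either level.

Worked on this step, -33.3 kcal/mol plus 10.0 kcal/mol makes -23.3 kcal/mol; the calculation at B3LYP-D3(BJ)/def2-TZVP has -27.3 kcal/mol; the difference, 4.0 kcal/mol, is outside the margin.

How often such an estimate holds was counted on some computed cases of the class; for further cases it may hold less often.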